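The step as drawn is `CCOC(=O)N1C[C:8](=[O+:7][O-:1])C1>>CCOC(=O)N1C[C:8]2(C1)[O:7][O:1]2`. One bond has to be made: C8-O1 forms, and it joins the two ends of the carbon-oxygen-oxygen chain. One bond changes and stays in place: C8-O7 drops to a single bond. On the left, O7 carries a formal plus charge and O1 a formal minus; on the right, both charges are gone. The product has a new three-membered ring made of one carbon and two oxygens. The four-membered nitrogen ring and the ethoxycarbonyl group on its nitrogen are drawn alike on both sides.

As drawn, from left to right, this step is a closure of a carbonyl oxide to a dioxirane.

Anyone who plans around a barrier wants three things settled. How high is the saddle point between these two structures? Does that height change with the kind of energy quoted? Where does the count start?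

First, the ground rules. Unless something else is named, barriers are counted from the reactant at its lowest located minimum and given in electronic energy, in the gas phase, at ωB97M-V/def2-TZVP//B3LYP-D3(BJ)/def2-SVP. For this step, the calculation gives a 16.2 kcal/mol barrier above the reactant at its lowest located minimum, in electronic energy at ωB97M-V/def2-TZVP//B3LYP-D3(BJ)/def2-SVP in the gas phase.

Now for the other kinds of energy at the same saddle point, one at a time. Zero-point energy is the first stop, and there the saddle point stands at a 15.2 kcal/mol barrier above the reactant at its lowest located minimum, in electronic energy with zero-point energy at ωB97M-V/def2-TZVP//B3LYP-D3(BJ)/def2-SVP in the gas phase.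

Enthalpy is the next stop. The enthalpy of activation is the heat taken up at constant pressure in bringing a mole of reactant to the saddle point. For this step the computed figure is a 14.9 kcal/mol barrier above the reactant at its lowest located minimum, in enthalpy at ωB97M-V/def2-TZVP//B3LYP-D3(BJ)/def2-SVP in the gas phase. Going from electronic energy to enthalpy at B3LYP-D3(BJ)/def2-SVP in the gas phase lowers the barrier, counted from the reactant at its lowest located minimum, by 1.3 kcal/mol.

Free energy comes after that, and the figure is a 15.6 kcal/mol barrier above the reactant at its lowest located minimum, in free energy (harmonic, 1 atm) at ωB97M-V/def2-TZVP//B3LYP-D3(BJ)/def2-SVP in the gas phase. Going from electronic energy to free energy (harmonic, 1 atm) at B3LYP-D3(BJ)/def2-SVP in the gas phase moves the barrier, counted from the reactant at its lowest located minimum, by 0.6 kcal/mol: the two values count as about the same.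

The treatment of the low modes is a further choice, and with it the calculation has a 15.5 kcal/mol barrier above the reactant at its lowest located minimum, in free energy (low modes after Grimme, 1 atm) at ωB97M-V/def2-TZVP//B3LYP-D3(BJ)/def2-SVP in the gas phase. Going from electronic energy to free energy (low modes after Grimme, 1 atm) at B3LYP-D3(BJ)/def2-SVP in the gas phase moves the barrier, counted from the reactant at its lowest located minimum, by 0.7 kcal/mol: the two values count as about the same.

The standard state is the remaining choice to go through, and here the two figures are a 15.6 kcal/mol barrier above the reactant at its lowest located minimum, in free energy (harmonic, 1 M) at ωB97M-V/def2-TZVP//B3LYP-D3(BJ)/def2-SVP in the gas phase and a 15.5 kcal/mol barrier above the reactant at its lowest located minimum, in free energy (low modes after Grimme, 1 M) at ωB97M-V/def2-TZVP//B3LYP-D3(BJ)/def2-SVP in the gas phase.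

Then the starting point. One molecule goes in here, so there are no two partners to count from. The path has a minimum of its own at the reactant end, and that zero carries a 16.2 kcal/mol barrier above the minimum at the reactant end of the path, in electronic energy at ωB97M-V/def2-TZVP//B3LYP-D3(BJ)/def2-SVP in the gas phase.

Where does the step lead? The step ends with a -28.5 kcal/mol reaction energy between the minima at the two ends of the path, in electronic energy at ωB97M-V/def2-TZVP//B3LYP-D3(BJ)/def2-SVP in the gas phase. The calculation also has a -24.9 kcal/mol reaction energy between the minima at the two ends of the path, in electronic energy at B3LYP-D3(BJ)/def2-SVP in the gas phase.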